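The ring of reacting atoms at the saddle point of `C=C[N:7]=[N+:1]=[N-:3].COC[CH:4]=[C:2](C)C>>C=C[N:7]1[N:1]=[N:3][C@H:4](COC)[C:2]1(C)C` has five members: N7, N1, N3, C4 and C2. On the left, N7 carries the vinyl group and stands at one end of the azide chain N7, N1, N3. The other molecule has its carbon-carbon double bond between C4 and C2; C4 bears the methoxymethyl group and a hydrogen, and C2 bears two methyl groups. In the product, N7-C2 is a new bond and N3-C4 is a new bond, so two bonds form and a five-membered ring closes. Read around that ring, the atoms run N7, N1, N3, C4, C2 and back to N7. N7-N1 drops to a single bond, C2-C4 drops to a single bond, and N1-N3 is drawn double in the product. The vinyl, methoxymethyl and methyl groups take no part in the drawn bond changes, and C4 is drawn as a stereocentre in the product.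

The step drawn here, read from left to right, is a 1,3-dipolar cycloaddition of an azide to an alkene.

The saddle point and the minima on both sides were optimised at B3LYP-D3(BJ)/def2-SVP; M06-2X/6-31G(d) and PBE0-D3(BJ)/def2-TZVP enter as single points on those geometries. Two questions are open. How far does the barrier differ from one level to the next? How high is it at each?

The setting, unless another is named: electronic energy, B3LYP-D3(BJ)/def2-SVP, the gas phase, with a barrier measured from the separated molecules.

Taking the two single-point levels in turn, from B3LYP-D3(BJ)/def2-SVP to M06-2X/6-31G(d)//B3LYP-D3(BJ)/def2-SVP the barrier, counted from the separated molecules, rises by 4.7 kcal/mol; both barriers are in electronic energy in the gas phase. For the other single-point level, from B3LYP-D3(BJ)/def2-SVP to PBE0-D3(BJ)/def2-TZVP//B3LYP-D3(BJ)/def2-SVP the barrier, counted from the separated molecules, rises by 4.7 kcal/mol; both barriers are in electronic energy in the gas phase.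

How high, then, is the barrier itself at each level? With the saddle point and the minima on both sides kept as optimised at B3LYP-D3(BJ)/def2-SVP, the barrier in electronic energy above the separated molecules in the gas phase comes to 12.4 kcal/mol at B3LYP-D3(BJ)/def2-SVP, 17.1 kcal/mol at M06-2X/6-31G(d) and 17.1 kcal/mol at PBE0-D3(BJ)/def2-TZVP.

What does each level give for the step as a whole, from the separate molecules of the left side to the product? The calculation arrives at a -29.6 kcal/mol reaction energy in electronic energy between the separate, relaxed molecules of the two sides at B3LYP-D3(BJ)/def2-SVP in the gas phase. The first single-point level brings a -36.5 kcal/mol reaction energy in electronic energy between the separate, relaxed molecules of the two sides at M06-2X/6-31G(d)//B3LYP-D3(BJ)/def2-SVP in the gas phase. The second brings a -30.7 kcal/mol reaction energy in electronic energy between the separate, relaxed molecules of the two sides at PBE0-D3(BJ)/def2-TZVP//B3LYP-D3(BJ)/def2-SVP in the gas phase.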